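As drawn in `c1ccc([C:1]2=[C:6](c3ncco3)[CH2:5][C:8](=[O:2])[CH2:9]2)cc1>>[O+:2]#[C-:8].c1ccc([C:1](=[CH2:9])[C:6](c2ncco2)=[CH2:5])cc1`, a phenyl group sits on C1 and an oxazole ring sits on C6, attached through its carbon between nitrogen and oxygen. C1 and C6 are the two carbons of the ring double bond in the starting ketone, and these two groups are the only substituents on that ring. The ketone is a five-membered carbon ring with a carbonyl group and two methylene groups beside it. C8 is the carbonyl carbon and bears O2. On one side of it stands the methylene carbon C5, bonded to C6; on the other stands the methylene carbon C9, bonded to C1. Each of these two methylene carbons carries two hydrogens and nothing else beyond its ring neighbours. In the drawn step C5-C8 and C9-C8 break, and C8 departs with O2 as carbon monoxide, in which C8-O2 rises to a triple bond. The ring is gone, and an open-chain diene remains: C9-C1 rises to a double bond, C6-C5 rises to a double bond, and C1-C6 drops to a single bond, with C5 and C9 as the two methylene ends.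

A card (a summary in numbers, counted over reactions of one class) of this reaction's class rests on 32 reactions that we have computed ourselves; each is, as drawn, a cheletropic loss of carbon monoxide from a cyclic ketone to a diene; these reactions all start from a 3-cyclopentenone with a chloro, methoxycarbonyl, methyl, phenyl or trifluoromethyl group on one double-bond carbon and an aryl or hetaryl group on the other. From member to member of the card the group on the other double-bond carbon changes. Electronic energies throughout, at ωB97M-V/def2-TZVP//B3LYP-D3(BJ)/def2-SVP in the gas phase; barriers are measured from the minimum at the reactant end of the path. The card's barriers: median 57.3 kcal/mol; eight in ten from 55.0 kcal/mol to 58.1 kcal/mol. The card's test on itself: each member is left out in turn and given the median of the others; the mean absolute error is 0.9 kcal/mol, and 81% of the estimates lie within two kcal/mol. The estimate for this reaction is 57.3 kcal/mol: the median of the members beside it. This reaction's calculated barrier is 57.4 kcal/mol. Among the card's barriers this one lies inside the span that holds eight of ten. The estimate is 0.1 kcal/mol too low; this miss is smaller than the card's mean error, 0.9 kcal/mol. For the two breaking bonds the card keeps two counts: one of the shorter and one of the longer in each reaction; at the saddle point, for the shorter breaking bond (C5-C8 here) the card's middle eight tenths run from 2.07 Å to 2.12 Å, the card's estimate is 2.08 Å, the calculated length 2.09 Å; for the longer breaking bond (C9-C8 here) the card's middle eight tenths run from 2.13 Å to 2.19 Å, the card's estimate is 2.16 Å, the calculated length 2.18 Å.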